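`CN(C)C(=O)[CH:1]=[N+:5]=[N-:8].FC(F)[C:3]#[CH:9]>>CN(C)C(=O)[C@H:1]1[N:5]=[N:8][C:3](C(F)F)=[CH:9]1`

`CN(C)C(=O)[CH:1]=[N+:5]=[N-:8].c1coc([C:3]#[CH:9])n1>>CN(C)C(=O)[C@@H:1]1[N:5]=[N:8][C:3](c2ncco2)=[CH:9]1`

The two reactions drawn here belong to one class: read from left to right, each is a 1,3-dipolar cycloaddition of a diazo compound to an alkyne.

The difluoromethyl member and the oxazol-2-yl member share one diazo compound, `CN(C)C(=O)[CH:1]=[N+:5]=[N-:8]`: a chain of C1, N5 and N8, in which C1 carries one hydrogen and a dimethylamide group. N5 bears the formal positive charge and N8 the formal negative one. In each member this molecule meets a terminal alkyne, where C9 is the end carbon with its hydrogen and C3 is the inner carbon with the substituent. The changes in the bonds are also shared. Two new bonds form, C1-C9 and N8-C3, and they close the ring. C1-N5 drops to a single bond. The triple bond C9-C3 becomes a double bond.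

The one group that is changed sits on C3, so it stands directly on an atom of the new bond N8-C3. In the difluoromethyl member the alkyne is `[CH:9]#[C:3]C(F)F`, and C3 carries a carbon with two fluorines and one hydrogen. In the oxazol-2-yl member the alkyne is `[CH:9]#[C:3]c1ncco1`, and C3 carries a five-membered ring of three carbons, one nitrogen and one oxygen, joined through the ring carbon between the nitrogen and the oxygen. The products are `CN(C)C(=O)[C@@H:1]1[CH:9]=[C:3](C(F)F)[N:8]=[N:5]1` and `CN(C)C(=O)[C@H:1]1[CH:9]=[C:3](c2ncco2)[N:8]=[N:5]1`: each has a five-membered ring of C1, N5, N8, C3 and C9, with the dimethylamide group and a hydrogen on C1.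

At 1.0 kcal/mol or less a gap counts as too close to call; each structure is the one optimised in the gas phase, and the solvent model is laid on it by a single point; a barrier means, for both members, the height above the separated molecules; the kind of energy and the level stay the same throughout: electronic energy, at B3LYP-D3(BJ)/def2-SVP.

For the difluoromethyl member the barrier in the gas phase is 11.9 kcal/mol, for the oxazol-2-yl member it is 13.2 kcal/mol: the two lie 1.3 kcal/mol apart, and the difluoromethyl member has the lower barrier.

In a conductor-like polarizable continuum model of acetonitrile the barrier is 14.5 kcal/mol for the difluoromethyl member and 15.5 kcal/mol for the oxazol-2-yl member; with 1.0 kcal/mol between the two, the barriers are too close to call.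

Between the gas phase and the conductor-like model of acetonitrile the two barriers move by +2.6 kcal/mol (the difluoromethyl member) and +2.3 kcal/mol (the oxazol-2-yl member): the gap (the oxazol-2-yl member's barrier less the difluoromethyl member's) goes from +1.3 kcal/mol to +1.0 kcal/mol and so moves by 0.3 kcal/mol.

Among 326 counted pairs that 312 reactions of the class form, the median size of a barrier's move is 1.5 kcal/mol, that of a gap's move 0.6 kcal/mol; 1.4 kcal/mol or less holds for eight of ten gaps; among the 225 pairs with a called gap in the gas phase the order is the same in the conductor-like model of acetonitrile for 203, the other way round for 1 and too close to call for 21; this pair is among those counted.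

Should a further pair of this class come up, the gap in the gas phase carries over to the conductor-like model of acetonitrile as it is, within 1.4 kcal/mol in eight cases of ten; against a gap's 0.6 kcal/mol, a barrier's own median move is 1.5 kcal/mol: twice as much or more; these numbers leave aside how near the continuum model comes to the truth.

Worked on this pair: a move of 0.3 kcal/mol, within the 1.4 kcal/mol that eight of ten keep; the difluoromethyl member has the lower barrier in the gas phase; in the conductor-like model of acetonitrile the two are too close to call.

How often such an estimate holds was counted on some computed cases of the class; for further cases it may hold less often.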